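`C[C:8]1=[CH:7]C[CH:3]=[CH:6]1.CCC[CH:9]=[O:2]`

The ring in which the bonds change holds six atoms: C7, C8, C6 and C3 of the diene `C[C:8]1=[CH:7]C[CH:3]=[CH:6]1`, and C9 and O2 of the carbonyl partner `CCC[CH:9]=[O:2]`. The reaction as drawn is `C[C:8]1=[CH:7]C[CH:3]=[CH:6]1.CCC[CH:9]=[O:2]>>CCC[C@@H:9]1[C@@H:7]2C[C@@H:3]([CH:6]=[C:8]2C)[O:2]1`. Two bonds form, C7-C9 and C3-O2. In the drawn product C9-O2 has dropped to a single bond, as have C7-C8 and C6-C3, while C8-C6 has risen to a double bond.

The methyl member carries its methyl group on C8. The methoxycarbonyl member, `COC(=O)[C:8]1=[CH:7]C[CH:3]=[CH:6]1`, carries the ester group on the same atom, and the carbonyl partner stays as it was. C8 gains no new bond of its own, and it stands next to C7, one end of C7-C9. Two questions are open. What does the exchange do to the barrier? And what changes at each of the new bonds?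

Throughout, energies are given in electronic energy at ωB97M-V/def2-TZVP//B3LYP-D3(BJ)/def2-SVP in the gas phase and a barrier is counted from the separated molecules, unless something else is named. Each member's transition state is the exo one; the endo paths are not compared here. For the barrier, from the methyl member to the methoxycarbonyl member the barrier in electronic energy above the separated molecules at ωB97M-V/def2-TZVP//B3LYP-D3(BJ)/def2-SVP in the gas phase goes up by 2.2 kcal/mol, from 21.2 kcal/mol to 23.4 kcal/mol.

Turning to the transition states, bond orders are Wiberg bond orders in the IAO basis and charges are IAO charges, at B3LYP-D3(BJ)/def2-SVP. The bond to examine at the outset is C7-C9, on the atom beside the group. Here the two members are about the same in the C7-C9 distance, the charge on C3 and the charge on C9, all at the transition state. C3-O2 closes the ring on the other side, and with both new bonds in view the methyl member has C7-C9 at 1.94 Å and C3-O2 at 2.15 Å at the transition state of the methyl member, while the methoxycarbonyl member has C7-C9 at 1.95 Å and C3-O2 at 2.12 Å at the transition state of the methoxycarbonyl member.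

Which of the two new bonds has come further in each member? At the transition state of the methyl member, C7-C9 is further along than C3-O2, and C7-C9 is further along than C3-O2 at the transition state of the methoxycarbonyl member.

What of the charges on the remaining ends of these bonds? At the carbon beside the group, the charge on C7 at the transition state of the methyl member, -0.15 e, is more negative than that at the transition state of the methoxycarbonyl member, -0.12 e. At the oxygen, the charge on O2 at the transition state of the methoxycarbonyl member, -0.47 e, is more positive than that at the transition state of the methyl member, -0.50 e.

Where along the path does each saddle point lie? In the calculation, the transition state is central in both members. And where does the step end? Here the reaction energy in electronic energy between the separate, relaxed molecules of the two sides at ωB97M-V/def2-TZVP//B3LYP-D3(BJ)/def2-SVP in the gas phase for the methyl member, -11.7 kcal/mol, and that for the methoxycarbonyl member, -11.5 kcal/mol, are about the same.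

Finally, at the level used for the geometries, the barrier in electronic energy above the separated molecules at B3LYP-D3(BJ)/def2-SVP in the gas phase for the methoxycarbonyl member, 19.3 kcal/mol, is higher than that for the methyl member, 18.2 kcal/mol.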